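`O=[c:4]1[o:5][c:7](-c2ccc(C(F)F)o2)[n:9][s:3]1`

Look at the reacting atoms on the left of this step, and you see a carbonyl oxygen on C4 and a furan ring on C7: `O=[c:4]1[o:5][c:7](-c2ccc(C(F)F)o2)[n:9][s:3]1>>O=[C:4]=[O:5].FC(F)c1ccc([C:7]#[N+:9][S-:3])o1`. As drawn, from left to right, this step is a loss of carbon dioxide from a 1,3,4-oxathiazol-2-one to a nitrile sulfide.

What exactly is the reactant? `O=[c:4]1[o:5][c:7](-c2ccc(C(F)F)o2)[n:9][s:3]1` is a five-membered ring that runs C4, O5, C7, N9, S3 and closes back on C4. C4 is the carbonyl carbon, with O5 and S3 as its two ring neighbours. C7 is bonded to O5 and N9, and its third partner is a furan carbon next to the furan oxygen. The furan carbon on the other side of that oxygen bears a difluoromethyl group. N9 and S3 are bonded to each other and carry no substituent.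

And the right side? It holds two molecules. `O=[C:4]=[O:5]` is carbon dioxide, built from C4, O5 and the carbonyl oxygen. `FC(F)c1ccc([C:7]#[N+:9][S-:3])o1` is the nitrile sulfide, a chain of C7, N9 and S3 on the same furan ring, with a formal positive charge on N9 and a formal negative charge on S3.

Which bonds are gone? C7-O5 breaks, and S3-C4 breaks. Which are new? No two atoms that stand apart on the left are bonded on the right. C4-O5 rises to a double bond. C7-N9 is drawn as a triple bond in the nitrile sulfide.

The comparison is of electronic energies in the gas phase; a reaction energy is the difference between the separate, relaxed molecules of the two sides; both levels are run on one set of geometries, from B3LYP-D3(BJ)/def2-SVP. At M06-2X/def2-TZVP this step's reaction energy is 17.5 kcal/mol; at ωB97M-V/def2-TZVP it is 22.2 kcal/mol, a shift of +4.7 kcal/mol. Over 261 counted steps of this class, the median shift is +4.7 kcal/mol and eight of ten fall between +4.4 kcal/mol and +5.0 kcal/mol; this step is among those counted and lies inside that span. For a further step in this class, its reaction energy at M06-2X/def2-TZVP plus 4.7 kcal/mol stands for the one at ωB97M-V/def2-TZVP, with a margin of 0.3 kcal/mol, as far as that span reaches from the median; what the margin covers is the shift's spread among the counted steps, not the error of either level. Worked on this step, 17.5 kcal/mol plus 4.7 kcal/mol makes 22.2 kcal/mol: the value at ωB97M-V/def2-TZVP, to the tenth.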